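`CC(C)O[C:9]1=[C:3](C)[CH2:7][S:4](=O)(=O)[CH2:8]1`

An isopropoxy group sits on C9 and a methyl group on C3 of `C[C:3]1=[C:9](OC(C)C)[CH2:8][S:4](=O)(=O)[CH2:7]1`, and these two carbons share the ring double bond. Each of them has a methylene neighbour, C8 next to C9 and C7 next to C3. Both methylene carbons are bonded to S4, which bears two oxygens. The ring of the reactant has five members. Both C8-S4 and C7-S4 break. C8-C9 and C3-C7 each rise to a double bond, and C9-C3 drops to a single bond. What leaves the ring is sulfur dioxide, `O=S=O`, and what remains is the diene `C=C(C)C(=C)OC(C)C`.

The forecaster pictured a concerted pericyclic extrusion. The forecaster reasoned that the isopropoxy lone pair would conjugate on both sides of the step, so this group should not change the barrier greatly. The methyl group on C3 should give a mild stabilisation to the forming diene. Extra electron density on the ring alkene should assist the loosening of the carbon-sulfur bonds, and the barrier should come out slightly below that of the unsubstituted ring. The forecaster argued that the new conjugation and the sulfur-oxygen bonding kept in the departing molecule would repay the two broken carbon-sulfur bonds only in part, so the step should be uphill in electronic energy.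

Barriers are counted from the reactant at its lowest located minimum; unless something else is named they are given in electronic energy, in the gas phase, at ωB97M-V/def2-TZVP//B3LYP-D3(BJ)/def2-SVP. For this extrusion the calculation finds a barrier of 31.7 kcal/mol in electronic energy above the reactant at its lowest located minimum at ωB97M-V/def2-TZVP//B3LYP-D3(BJ)/def2-SVP in the gas phase. The blind forecast of 32.0 kcal/mol for the barrier in electronic energy above the reactant at its lowest located minimum at ωB97M-V/def2-TZVP//B3LYP-D3(BJ)/def2-SVP in the gas phase lies 0.3 kcal/mol over the calculated value and counts as a hit. The balance of the whole step is a reaction energy of 16.9 kcal/mol in electronic energy between the separate, relaxed molecules of the two sides at ωB97M-V/def2-TZVP//B3LYP-D3(BJ)/def2-SVP in the gas phase. The blind forecast of 13.0 kcal/mol for the reaction energy in electronic energy between the separate, relaxed molecules of the two sides at ωB97M-V/def2-TZVP//B3LYP-D3(BJ)/def2-SVP in the gas phase lies 3.9 kcal/mol under the calculated value.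

The path also has a starting point of its own, and the count from there yields a barrier of 31.7 kcal/mol in electronic energy above the minimum at the reactant end of the path at ωB97M-V/def2-TZVP//B3LYP-D3(BJ)/def2-SVP in the gas phase. The same geometries can then be taken through other levels of theory: the barrier in electronic energy above the reactant at its lowest located minimum in the gas phase, always with the saddle point and the minima on both sides as optimised at B3LYP-D3(BJ)/def2-SVP, comes to 18.0 kcal/mol at B3LYP-D3(BJ)/def2-SVP, 27.6 kcal/mol at M06-2X/6-31G(d), 30.0 kcal/mol at M06-2X/def2-TZVP, 26.9 kcal/mol at ωB97X-D/6-311+G(d,p) and 31.7 kcal/mol at ωB97M-V/def2-TZVP. Each of these can be set against the level of the geometry. For the first comparison, going from B3LYP-D3(BJ)/def2-SVP to M06-2X/6-31G(d)//B3LYP-D3(BJ)/def2-SVP, in electronic energy in the gas phase, raises the barrier, counted from the reactant at its lowest located minimum, by 9.7 kcal/mol. Next, going from B3LYP-D3(BJ)/def2-SVP to M06-2X/def2-TZVP//B3LYP-D3(BJ)/def2-SVP, in electronic energy in the gas phase, raises the barrier, counted from the reactant at its lowest located minimum, by 12.0 kcal/mol. Finally, going from B3LYP-D3(BJ)/def2-SVP to ωB97X-D/6-311+G(d,p)//B3LYP-D3(BJ)/def2-SVP, in electronic energy in the gas phase, raises the barrier, counted from the reactant at its lowest located minimum, by 9.0 kcal/mol.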